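`C[C:7](=O)[NH:6]/[C:2](C)=[CH:8]/O`

Read the groups off the drawing with me: an acetyl group on N6, a methyl group on C2 and a hydroxyl group on C8, all in `C[C:7](=O)[NH:6]/[C:2](C)=[CH:8]/O>>[H]/[N:6]=[C:2](/C)[CH:8](O)[C:7](C)=O`. A carbon-carbon bond forms, a carbon-nitrogen bond breaks, a carbon-nitrogen single bond becomes a double bond and a carbon-carbon double bond becomes a single bond: this step and the other members of its class, steps that start from one molecule, taken from two public data sets and computed anew, share this pattern of bonds. Of a structure only the changing bonds, and which of them have an atom in common, decide on membership; 10 non-hydrogen atoms is the largest member's size. What is the reactant? You have one molecule that is an amide and an enol at once. N6 bears one hydrogen and links C7, the carbonyl carbon of the acetyl group, to C2. C2 is double-bonded to C8, and C8 also bears one hydrogen. Which bonds change, and between which atoms? C7-C8 forms and N6-C7 breaks. N6-C2 rises to a double bond, and C2-C8 drops to a single bond. What do the reacting atoms make at the saddle point? C7, N6, C2 and C8 form a ring of four atoms there. And what is new in the product? The acetyl group stands on C8, which now bears it beside the hydroxyl group and a hydrogen. N6, with its hydrogen, is the nitrogen of an imine, and C2 is the carbon of that imine. The carbonyl group at C7 now belongs to a ketone. The two barriers told here count from the minimum at the reactant end of the path; in this class one molecule passes through the saddle point; all at B3LYP-D3(BJ)/def2-SVP in the gas phase, the geometries and harmonic frequencies too. A barrier with zero-point energy is the electronic barrier plus the change in the energy that vibrations retain at absolute zero. For this step the calculation gives 71.7 kcal/mol in electronic energy and 70.0 kcal/mol with zero-point energy: its correction is -1.7 kcal/mol. Four in five of 194 counted steps of the class show a correction from -3.1 kcal/mol to -1.6 kcal/mol, median -2.3 kcal/mol; this step's correction lies inside that range. For a further step of the class: its electronic barrier less 2.3 kcal/mol, margin 0.8 kcal/mol: enough in at least four of five counted steps. Applied here the rule yields 69.4 kcal/mol, the calculation 70.0 kcal/mol; that leaves 0.6 kcal/mol, which is inside the margin.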